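In `[CH2:2]=[N+:1]=[N-:5].COC(OC)[CH:6]=[C:7](C)C>>COC(OC)[C@@H:6]1[CH2:2][N:1]=[N:5][C:7]1(C)C` I have to make C2-C6 and N5-C7. Those are the two new bonds, and I commit to them now. Nothing is broken outright as drawn. C2-N1 drops to a single bond. C6-C7 drops to a single bond.

Let me walk the atoms. C2 is the methylene end of `[CH2:2]=[N+:1]=[N-:5]`. N1 is the central nitrogen and bears the formal positive charge. N5 is the terminal nitrogen and bears the formal negative charge. The other partner brings C6 and C7, joined by a double bond in `COC(OC)[CH:6]=[C:7](C)C`. C2 reaches C6. N5 reaches C7. Going round, I pass C2, N1, N5, C7, C6 and come back to C2. The product `COC(OC)[C@@H:6]1[CH2:2][N:1]=[N:5][C:7]1(C)C` has a ring of five atoms, with a double bond between N1 and N5 and no formal charges. At the transition state the reacting atoms form a ring of five atoms as well.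

All five members share this frame. The partner `C=[N+]=[N-]` is the same in each. C7 carries two methyl groups in each. C6 carries one hydrogen and one group, and that group is what varies. It sits directly on a reacting atom.

Now the partners that differ. I have seen the dimethoxymethyl group already. Then `CC(C)(C)[CH:6]=[C:7](C)C` has the tert-butyl group, `CC(C)(C)O[CH:6]=[C:7](C)C` has the tert-butoxy group, `CC(C)C[CH:6]=[C:7](C)C` has the isobutyl group and `C[C:7](C)=[CH:6]C1CCCC1` has the cyclopentyl group.

I sort them by the atom bonded to C6. In the tert-butoxy member that atom is oxygen. In the other four it is carbon. Now I sort those four by that carbon. In the tert-butyl member it bears three methyl groups and no hydrogen. In the dimethoxymethyl member it bears two methoxy groups and one hydrogen. In the cyclopentyl member it is a ring carbon with one hydrogen, inside a ring of five carbons. In the isobutyl member it is a methylene carbon, and the branch sits on the next carbon along. Two members contain oxygen, then, at different places: on C6 itself in the tert-butoxy member, and one carbon out in the dimethoxymethyl member.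

What do I want to know? How high is the climb for each member? What distances separate the reacting atoms at the transition state? How evenly do the two bonds come on? Does any other quantity move along with the barrier? I leave these open and take them in turn.

I need energies now. The level is ωB97M-V/def2-TZVP//B3LYP-D3(BJ)/def2-SVP in the gas phase, the energies are given in electronic energy and a barrier is counted from the separated molecules, unless something else is named.

I start with two members from my carbon group. The barrier in electronic energy above the separated molecules at ωB97M-V/def2-TZVP//B3LYP-D3(BJ)/def2-SVP in the gas phase for the dimethoxymethyl member, 17.7 kcal/mol, is lower than that for the tert-butyl member, 19.9 kcal/mol. I put the next pair side by side. The barrier in electronic energy above the separated molecules at ωB97M-V/def2-TZVP//B3LYP-D3(BJ)/def2-SVP in the gas phase for the isobutyl member, 19.9 kcal/mol, and that for the cyclopentyl member, 18.9 kcal/mol, are about the same. The tert-butoxy member is still open. The calculation gives a barrier for the tert-butoxy member of 20.9 kcal/mol in electronic energy above the separated molecules at ωB97M-V/def2-TZVP//B3LYP-D3(BJ)/def2-SVP in the gas phase. Across all five I read a range of 3.2 kcal/mol between the lowest and the highest value of the barrier in electronic energy above the separated molecules at ωB97M-V/def2-TZVP//B3LYP-D3(BJ)/def2-SVP in the gas phase in the series.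

Now the geometry at the saddle point. What distance separates C2 from C6 in each member? In rising order of the length of C2-C6 at the transition state: the tert-butoxy member, 2.22 Å; the dimethoxymethyl member, 2.26 Å, and the cyclopentyl member, 2.27 Å, and the isobutyl member, 2.27 Å, and the tert-butyl member, 2.28 Å, about the same. The other pair of atoms is N5 and C7. The optimised structures have N5-C7 at 2.32 Å at the transition state of the dimethoxymethyl member and N5-C7 at 2.28 Å at the transition state of the tert-butyl member. Three members remain, with N5-C7 at 2.30 Å at the transition state of the tert-butoxy member, N5-C7 at 2.30 Å at the transition state of the cyclopentyl member and N5-C7 at 2.29 Å at the transition state of the isobutyl member.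

Distances are one gauge, and progress is another. Bond orders are Wiberg bond orders in the IAO basis, at B3LYP-D3(BJ)/def2-SVP. How far have the two forming bonds come? On average the two forming bonds stand at 31% of their change in bond order at the transition state of the dimethoxymethyl member, and on average the two forming bonds stand at 33% of their change in bond order at the transition state of the tert-butyl member. I go on with the tert-butoxy member. On average the two forming bonds stand at 33% of their change in bond order at the transition state of the tert-butoxy member. Then the cyclopentyl and isobutyl members. On average the two forming bonds stand at 32% of their change in bond order at the transition state of the cyclopentyl member, and on average the two forming bonds stand at 32% of their change in bond order at the transition state of the isobutyl member.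

Where on the path does that put the saddle point? The transition state is early in all five members.

How evenly do the two bonds come on? I read a synchronicity of 0.91 at the transition state of the dimethoxymethyl member and a synchronicity of 0.91 at the transition state of the tert-butyl member. The remaining three give a synchronicity of 0.89 at the transition state of the tert-butoxy member, a synchronicity of 0.91 at the transition state of the cyclopentyl member and a synchronicity of 0.91 at the transition state of the isobutyl member.

I leave the saddle point and go to the end of the path. Every member ends in its ring, as `CC(C)(C)O[C@H]1CN=NC1(C)C` does for the tert-butoxy member. Now the reaction energies. For the closing of the ring in the dimethoxymethyl case I read a reaction energy of -40.4 kcal/mol in electronic energy between the separate, relaxed molecules of the two sides at ωB97M-V/def2-TZVP//B3LYP-D3(BJ)/def2-SVP in the gas phase for the dimethoxymethyl member. Beside it stands a reaction energy of -39.1 kcal/mol in electronic energy between the separate, relaxed molecules of the two sides at ωB97M-V/def2-TZVP//B3LYP-D3(BJ)/def2-SVP in the gas phase for the tert-butyl member. Next comes a reaction energy of -37.6 kcal/mol in electronic energy between the separate, relaxed molecules of the two sides at ωB97M-V/def2-TZVP//B3LYP-D3(BJ)/def2-SVP in the gas phase for the tert-butoxy member. Then I read a reaction energy of -39.2 kcal/mol in electronic energy between the separate, relaxed molecules of the two sides at ωB97M-V/def2-TZVP//B3LYP-D3(BJ)/def2-SVP in the gas phase for the isobutyl member. That leaves a reaction energy of -40.1 kcal/mol in electronic energy between the separate, relaxed molecules of the two sides at ωB97M-V/def2-TZVP//B3LYP-D3(BJ)/def2-SVP in the gas phase for the cyclopentyl member. Does the reaction energy go along with the barrier here? Among the five members, in every pair that differs in both, the lower barrier in electronic energy above the separated molecules at ωB97M-V/def2-TZVP//B3LYP-D3(BJ)/def2-SVP in the gas phase goes with the lower reaction energy between the separate, relaxed molecules of the two sides; in one further pair the barrier differs though the reaction energy does not.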